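The reaction as drawn is `COc1ccc([CH:8]=[N+:1]=[N-:2])cc1.FC(F)[C:4]#[CH:5]>>COc1ccc([C@H:8]2[N:1]=[N:2][C:4](C(F)F)=[CH:5]2)cc1`. On the left, C8 carries one hydrogen and a benzene ring, and that ring bears a methoxy group on the carbon opposite C8. C8 is also joined to N1, which carries the formal positive charge, and N1 is joined to N2, which carries the formal negative charge. In the partner, the triple bond C5-C4 has a difluoromethyl group on C4 and a hydrogen on C5. As drawn, from left to right, this step is a 1,3-dipolar cycloaddition of a diazo compound to an alkyne. Two bonds form, C8-C5 and N2-C4, and the drawn product contains a ring of five atoms: C8, N1, N2, C4 and C5. C8-N1 drops to a single bond. C5-C4 is a double bond in the product, where the difluoromethyl group stands on C4, the neighbour of N2, and the benzene ring stands on C8, the neighbour of C5.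

The saddle point of this step and the minima on both sides were optimised at B3LYP-D3(BJ)/def2-SVP, and at the saddle point the reacting atoms form a ring of five atoms. The two further levels discussed here are single points on those geometries. How high is the barrier of this step at each of the three levels, what reaction energy goes with it, and how far do the numbers differ from level to level? The discussion concerns this one saddle point and nothing beyond it.

For the energies that follow, unless the sentence names something else, read every energy as electronic energy at B3LYP-D3(BJ)/def2-SVP in the gas phase and every barrier as measured from the separated molecules. At the saddle point, the calculation finds a barrier of 8.7 kcal/mol in electronic energy above the separated molecules at B3LYP-D3(BJ)/def2-SVP in the gas phase. The step as a whole comes with a -53.3 kcal/mol reaction energy in electronic energy between the separate, relaxed molecules of the two sides at B3LYP-D3(BJ)/def2-SVP in the gas phase.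

The next single point on the saddle point gives a barrier of 10.5 kcal/mol in electronic energy above the separated molecules at M06-2X/6-31G(d)//B3LYP-D3(BJ)/def2-SVP in the gas phase. Its single points on the minima yield a -59.3 kcal/mol reaction energy in electronic energy between the separate, relaxed molecules of the two sides at M06-2X/6-31G(d)//B3LYP-D3(BJ)/def2-SVP in the gas phase. With B3LYP-D3(BJ)/def2-SVP as the reference, M06-2X/6-31G(d)//B3LYP-D3(BJ)/def2-SVP gives a barrier, counted from the separated molecules, that is 1.8 kcal/mol higher, in electronic energy in the gas phase.

The third set of single points, on the same structures, yields for the saddle point a barrier of 9.4 kcal/mol in electronic energy above the separated molecules at PBE0-D3(BJ)/def2-TZVP//B3LYP-D3(BJ)/def2-SVP in the gas phase. For the minima on both sides, the computed result is a -58.8 kcal/mol reaction energy in electronic energy between the separate, relaxed molecules of the two sides at PBE0-D3(BJ)/def2-TZVP//B3LYP-D3(BJ)/def2-SVP in the gas phase. With B3LYP-D3(BJ)/def2-SVP as the reference, PBE0-D3(BJ)/def2-TZVP//B3LYP-D3(BJ)/def2-SVP moves the barrier, counted from the separated molecules, by no more than 0.7 kcal/mol, in electronic energy in the gas phase: the two values count as about the same.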